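Start with what the drawing gives you. In `C/[N+:5]([CH2-:3])=[CH:9]/[C:7](C)=O` the nitrogen N5 carries a formal plus charge and a methyl group. One neighbour of N5 is C3, a bare methylene end with the formal minus charge. The other neighbour is C9, joined to N5 by a double bond, and C9 holds one hydrogen and an acetyl group through C7. The partner `COCC[C:2]#[CH:6]` is a terminal alkyne: C6 carries only hydrogen, and C2 carries the methoxyethyl chain. Each molecule has one plain end and one substituted end, and there are two ways to pair them.

The substituted carbon at substituted carbon path runs `C/[N+:5]([CH2-:3])=[CH:9]/[C:7](C)=O.COCC[C:2]#[CH:6]>>COCC[C:2]1=[CH:6][CH2:3][N:5](C)[C@H:9]1[C:7](C)=O`: C9-C2 forms and C3-C6 forms, and the product is `COCCC1=CCN(C)[C@H]1C(C)=O`. The substituted carbon at unsubstituted carbon path runs `C/[N+:5]([CH2-:3])=[CH:9]/[C:7](C)=O.COCC[C:2]#[CH:6]>>COCC[C:2]1=[CH:6][C@H:9]([C:7](C)=O)[N:5](C)[CH2:3]1`: C9-C6 forms and C3-C2 forms, and the product is `COCCC1=C[C@H](C(C)=O)N(C)C1`. Each product as drawn is a five-membered ring holding one nitrogen and one carbon-carbon double bond. The acetyl group stays on a ring carbon next to nitrogen in both. In one product the chain-bearing ring carbon sits right beside the acetyl-bearing one, and in the other a ring carbon with one hydrogen stands between them.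

From these structures the forecaster reasoned that the acetyl group would pull electron density toward itself and leave C9 short of electrons. It reasoned that the methoxyethyl chain would push density toward C6 and make C2 a poor site for negative charge. The forecaster argued that C3 would act as the nucleophilic end and would seek the terminal carbon C6. The forecaster judged that the cost of setting substituted carbon against substituted carbon would stay small. It thought that the rival pairing would work against the charge matching of both partners, a mistaken reading of its own polarities, by which that pairing is the matched one: electron-poor C9 with electron-rich C6, and nucleophilic C3 with C2. The forecaster expected that the substituted carbon at substituted carbon path would have the lower barrier.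

The level is ωB97M-V/def2-TZVP//B3LYP-D3(BJ)/def2-SVP in the gas phase, the energies are given in electronic energy and a barrier is counted from the separated molecules, unless something else is named. For the two barriers, the blind forecast that the substituted carbon at substituted carbon path would have the lower barrier does not hold: the barrier in electronic energy above the separated molecules at ωB97M-V/def2-TZVP//B3LYP-D3(BJ)/def2-SVP in the gas phase on the substituted carbon at substituted carbon path, 7.9 kcal/mol, and that on the substituted carbon at unsubstituted carbon path, 8.5 kcal/mol, are about the same.

Now the transition states themselves, one path at a time. By bond order is meant the Wiberg bond order in the IAO basis, at B3LYP-D3(BJ)/def2-SVP. Take the pairing of C9 with C2 and C3 with C6: C9-C2 at the transition state of the substituted carbon at substituted carbon path, 2.60 Å, is longer than C3-C6, 2.23 Å. How much of each bond is there at this point? C9-C2 has made 18% of its change in bond order at the transition state of the substituted carbon at substituted carbon path, and C3-C6 has made 30% of its change in bond order.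

The other pairing sets C9 against C6 and C3 against C2: C9-C6 at the transition state of the substituted carbon at unsubstituted carbon path, 2.50 Å, is longer than C3-C2, 2.26 Å. For these two bonds, C9-C6 has made 20% of its change in bond order at the transition state of the substituted carbon at unsubstituted carbon path, and C3-C2 has made 29% of its change in bond order. Placed along the way from partners to ring, the transition state is early in both paths.

Back to the energy gap between the paths: the barrier in electronic energy above the separated molecules at ωB97M-V/def2-TZVP//B3LYP-D3(BJ)/def2-SVP in the gas phase of the substituted carbon at unsubstituted carbon path and that of the substituted carbon at substituted carbon path lie 0.6 kcal/mol apart, which counts as about the same. On naming one path, the calculation is plain: the substituted carbon at substituted carbon path and the substituted carbon at unsubstituted carbon path lie too close to name a winner.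

Now the ring products. The reaction energy in electronic energy between the separate, relaxed molecules of the two sides at ωB97M-V/def2-TZVP//B3LYP-D3(BJ)/def2-SVP in the gas phase on the substituted carbon at unsubstituted carbon path, -69.7 kcal/mol, is higher than that on the substituted carbon at substituted carbon path, -72.0 kcal/mol.

One comparison of barriers remains: the barrier in electronic energy above the separated molecules at B3LYP-D3(BJ)/def2-SVP in the gas phase on the substituted carbon at unsubstituted carbon path, 4.1 kcal/mol, is higher than that on the substituted carbon at substituted carbon path, 2.1 kcal/mol.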